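For the step `Fc1cccc(Cn2ncc3cc(Nc4ncnn5ccc(COC[C@@H]6COCC[N@+:1]6([CH2:6][CH:2]=[CH2:5])[O-:9])c45)ccc32)c1>>n1c(c2n(ccc2COC[C@H]2[N:1](CCOC2)[O:9][CH2:5][CH:2]=[CH2:6])nc1)Nc1cc2cnn(c2cc1)Cc1cccc(F)c1`, what is the barrier, and how long are C5-O9 and C6-N1 in the transition state?

The forecaster could see the structures and the bonds that change, but it could see no number of the calculation. In the reactant, N1 bears a positive formal charge, O9 a negative one, and the allyl group is bonded to N1 through C6. In the product, N1 is bonded to O9, and O9 to C5. C5-O9 forms and C6-N1 breaks; C2-C6 rises to a double bond and C5-C2 becomes a single bond. The reaction is a [2,3]-sigmatropic shift of an N-allyl amine oxide.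

The forecaster reasoned that the step should release energy. It argued that the charge separation between nitrogen and oxygen would vanish and that a weak bond would be lost. The forecaster expected an early transition state on these terms. It thought that the oxide oxygen would be a strong nucleophile, and that this should keep the barrier down. The anilino hydrogen could stabilise the reactant through a contact with the oxide oxygen. That contact would have to weaken at the transition state, which should push the barrier up slightly. For the geometry, the forecaster reasoned that cleavage of the weak C6-N1 bond would run ahead. It expected C5-O9 to remain long, and far from its final value.

The neural network potential OrbMol v2 supplied the geometries and energies. Gas-phase electronic energy is meant, measured from the starting minimum, save where noted.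

The calculation yields a barrier of 25.0 kcal/mol; the blind guess of 20.0 kcal/mol for the barrier came out 5.0 kcal/mol too low. The step as a whole carries a -8.8 kcal/mol reaction energy, from one end of the path to the other. The path began from one initial conformer.

Next comes the geometry of the saddle point. The Wiberg bond orders come from GFN2-xTB. The two bonds that form and break show a bond order of 0.44 for C5-O9 at the saddle and a bond order of 0.39 for C6-N1. The allyl unit between them has a bond order of 1.46 for C2-C6 and a bond order of 1.43 for C5-C2.

The carbon-oxygen bond comes to C5-O9 measuring 1.43 Å at the path's end. The optimised saddle point stretches it, with C5-O9 at 1.93 Å in the transition state. The forecast of 2.10 Å for C5-O9 lay 0.17 Å too long.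

The carbon-nitrogen bond appears with C6-N1 of length 1.50 Å at the path's start. In the saddle point the same bond has C6-N1 of length 1.96 Å at the saddle point, and on this bond the forecast of 1.95 Å for C6-N1 lay 0.01 Å too short. The potential approximates ωB97M-V in def2-TZVPD. To agree with DFT on like steps, the energy of the saddle point was lowered by three tenths of a kcal/mol.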